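`C[CH:3]=[O:2].C[CH:5]=[O:4]`

Look at the two reactions side by side and find the single change: the group on C5. In the amino member the partners are `C[CH:3]=[O:2]` and `N[CH:5]=[O:4]`; in the methyl member the second partner is `C[CH:5]=[O:4]`. Everything else in the drawings is kept. Where does the varied group sit? Directly on C5, an atom of the reacting set, bonded to O4 at the start.

Now read off what has to happen, here written for the amino member: `C[CH:3]=[O:2].N[CH:5]=[O:4]>>C[C@H:3]1[O:4][C@@H:5](N)[O:2]1`. Two new bonds are needed. C3-O4 forms, and O2-C5 forms, and the four reacting atoms close a ring of four. What is open? How high is the climb in each case? Do the two new bonds move evenly once the group on C5 is changed? Where does each step end?

Begin with the climb, and fix the convention: unless something else is named, an energy here is an electronic energy at ωB97M-V/def2-TZVP on geometries from B3LYP-D3(BJ)/def2-SVP in the gas phase, and a barrier is counted from the complex of the two partners. The calculation gives a plain result here: the barrier in electronic energy above the complex of the two partners at ωB97M-V/def2-TZVP//B3LYP-D3(BJ)/def2-SVP in the gas phase of the amino member and that of the methyl member lie 0.4 kcal/mol apart, which counts as about the same.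

Now you look inside each transition state. A word on terms: by bond order is meant the Wiberg bond order in the IAO basis, by charge the IAO charge, at B3LYP-D3(BJ)/def2-SVP. The varied group stands on C5. The bond to ask about is O2-C5, set against its companion C3-O4. According to the calculation, at the transition state of the amino member, O2-C5 is less advanced than C3-O4. And with the other group? There at the transition state of the methyl member, C3-O4 and O2-C5 are about equally far along. How evenly do the bonds change overall? The calculation finds that the synchronicity at the transition state of the amino member, 0.71, is smaller than that at the transition state of the methyl member, 1.00.

Next come the charges on the reacting atoms, and you start at the carbon that bears the group. The calculation gives that the charge on C5 at the transition state of the amino member, 0.37 e, is more positive than that at the transition state of the methyl member, 0.34 e. What about O2, the oxygen that attaches to that carbon? Here the charge on O2 at the transition state of the methyl member, -0.50 e, is more positive than that at the transition state of the amino member, -0.62 e. Then O4, the oxygen that C5 carried from the start: the charge on O4 at the transition state of the methyl member, -0.50 e, is more negative than that at the transition state of the amino member, -0.46 e. Is anything left unmoved by the change? Yes: the two members are about the same in the mean share of their change in bond order that the two forming bonds have made and the charge on C3, all at the transition state. As for the place on the path, the transition state is central in both members.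

Where does each step end? The products are `C[C@H]1O[C@@H](N)O1` and `C[C@H]1O[C@@H](C)O1`, and the calculation gives that the reaction energy in electronic energy between the minima at the two ends of the path at ωB97M-V/def2-TZVP//B3LYP-D3(BJ)/def2-SVP in the gas phase for the methyl member, 3.4 kcal/mol, is lower than that for the amino member, 16.9 kcal/mol.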